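`O=[C:5]([CH:8]=[N+:6]=[N-:1])[CH2:9]Cc1ccncc1`

The diazo group sits on C8, which carries one hydrogen and is bonded to the carbonyl carbon C5. C5 also bears the methylene carbon C9, and a second methylene group links C9 to a pyridine ring, at the ring position opposite its nitrogen. The reaction as drawn is `O=[C:5]([CH:8]=[N+:6]=[N-:1])[CH2:9]Cc1ccncc1>>[N:1]#[N:6].O=[C:5]=[CH:8][CH2:9]Cc1ccncc1`. In this drawing C9-C8 forms, C9-C5 breaks and C8-N6 breaks. C5-C8 rises to a double bond, and N6-N1 rises to a triple bond. The chain carbon C9 thus changes its neighbour from C5 to C8, while the oxygen stays on C5. As drawn, from left to right, this step is a Wolff rearrangement.

Several questions open here. How high does the saddle point of this step stand? From which starting point is that height taken? How far does the number move when the electronic method changes on fixed geometries, and how far when a solvent continuum surrounds the molecule? Where does the step end in energy?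

A number for the barrier needs its conventions named. Unless something else is named, an energy here is an electronic energy at ωB97M-V/def2-TZVP on geometries from B3LYP-D3(BJ)/def2-SVP in the gas phase, and a barrier is counted from the reactant at its lowest located minimum. For the step drawn above, the calculation arrives at a 35.2 kcal/mol barrier in electronic energy above the reactant at its lowest located minimum at ωB97M-V/def2-TZVP//B3LYP-D3(BJ)/def2-SVP in the gas phase. One molecule enters this step, so there is no pair of partners to separate and no complex between partners. The path traced from the saddle point toward the reactant ends in a minimum, and that minimum is a starting point of its own. Seen from there, the step has a 35.2 kcal/mol barrier in electronic energy above the minimum at the reactant end of the path at ωB97M-V/def2-TZVP//B3LYP-D3(BJ)/def2-SVP in the gas phase.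

Next comes the method, with the geometries held fixed. On the geometries optimised at B3LYP-D3(BJ)/def2-SVP, the saddle point's and those of the minima on both sides, the barrier in electronic energy above the reactant at its lowest located minimum in the gas phase comes to 44.2 kcal/mol at B3LYP-D3(BJ)/def2-SVP, 41.9 kcal/mol at B3LYP/6-31G(d), 38.1 kcal/mol at M06-2X/6-311+G(d,p), 39.8 kcal/mol at ωB97X-D/6-311+G(d,p) and 35.2 kcal/mol at ωB97M-V/def2-TZVP. Three of these values also come as shifts from the level of the geometries. Set against B3LYP-D3(BJ)/def2-SVP, B3LYP/6-31G(d)//B3LYP-D3(BJ)/def2-SVP lowers the barrier, counted from the reactant at its lowest located minimum, by 2.3 kcal/mol, both in electronic energy in the gas phase. Likewise, set against B3LYP-D3(BJ)/def2-SVP, ωB97X-D/6-311+G(d,p)//B3LYP-D3(BJ)/def2-SVP lowers the barrier, counted from the reactant at its lowest located minimum, by 4.4 kcal/mol, both in electronic energy in the gas phase. The third comparison runs the same way: set against B3LYP-D3(BJ)/def2-SVP, M06-2X/6-311+G(d,p)//B3LYP-D3(BJ)/def2-SVP lowers the barrier, counted from the reactant at its lowest located minimum, by 6.1 kcal/mol, both in electronic energy in the gas phase.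

The surroundings come last, with two solvents, each in two continuum models. Going from the gas phase to a conductor-like polarizable continuum model of acetonitrile at B3LYP-D3(BJ)/def2-SVP, in electronic energy, lowers the barrier, counted from the reactant at its lowest located minimum, by 1.1 kcal/mol; going from the gas phase to the SMD (solvation model based on density) continuum model of acetonitrile at B3LYP-D3(BJ)/def2-SVP, in electronic energy, moves the barrier, counted from the reactant at its lowest located minimum, by 0.6 kcal/mol, which counts as about the same. For the second solvent, going from the gas phase to a conductor-like polarizable continuum model of toluene at B3LYP-D3(BJ)/def2-SVP, in electronic energy, moves the barrier, counted from the reactant at its lowest located minimum, by 0.6 kcal/mol, which counts as about the same; going from the gas phase to the SMD (solvation model based on density) continuum model of toluene at B3LYP-D3(BJ)/def2-SVP, in electronic energy, moves the barrier, counted from the reactant at its lowest located minimum, by 0.6 kcal/mol, which counts as about the same.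

The step leads to `N#N` and `O=[C:5]=[CH:8][CH2:9]Cc1ccncc1`, in which C5 is doubly bonded to both oxygen and C8. The balance of the step on the geometries' own level is a reaction energy in electronic energy between the minima at the two ends of the path at B3LYP-D3(BJ)/def2-SVP in the gas phase that comes to -23.7 kcal/mol. The second figure for it is a reaction energy in electronic energy between the minima at the two ends of the path at ωB97M-V/def2-TZVP//B3LYP-D3(BJ)/def2-SVP in the gas phase that comes to -33.4 kcal/mol.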